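`Cl/[CH:2]=[CH:1]/[CH:7]=[CH2:6].N#C/[CH:9]=[CH:8]\C#N`

Two new bonds have to be made: C6-C9 forms and C2-C8 forms. No bond breaks outright. In the drawn structures C6-C7 drops to a single bond, C1-C2 drops to a single bond, C9-C8 drops to a single bond, and C7-C1 rises to a double bond.

The partners are the chlorinated diene `Cl/[CH:2]=[CH:1]/[CH:7]=[CH2:6]` and the alkene `N#C/[CH:9]=[CH:8]\C#N`, which carries a cyano group on C9 and another on C8. The chlorine stands on C2, one of the two diene ends; the other end, C6, is a plain methylene. The product is `N#C[C@H:9]1[CH2:6][CH:7]=[CH:1][C@@H:2](Cl)[C@H:8]1C#N`, a six-membered carbocycle in which C2 with its chlorine is joined to C8, and C6 to C9.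

At the saddle point the reacting atoms C6, C7, C1, C2, C8 and C9 form a ring of six atoms, and the approach is endo. The saddle point and the minima on both sides were optimised at B3LYP-D3(BJ)/def2-SVP; every other level named in these notes is a single point on those structures.

Questions to keep in mind for later. How high is the barrier at the level that gave the structures? What do the other levels give for the same saddle point? By how much does each differ from the geometry's own level?

Convention for these notes: the level is B3LYP-D3(BJ)/def2-SVP in the gas phase and the energies are given in electronic energy, unless something else is named; a barrier is counted from the separated molecules.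

Barriers come next, the level of the optimisation leading. For this step, keeping the structures of the saddle point and of the minima on both sides as B3LYP-D3(BJ)/def2-SVP gave them, the barrier in electronic energy above the separated molecules in the gas phase is 12.1 kcal/mol at B3LYP-D3(BJ)/def2-SVP, 12.1 kcal/mol at B3LYP-D3(BJ)/6-31G(d), 14.5 kcal/mol at M06-2X/6-31G(d) and 18.0 kcal/mol at ωB97M-V/def2-TZVP.

Now the energy of the whole step, level by level. The geometry's own level yields a reaction energy of -42.5 kcal/mol in electronic energy between the separate, relaxed molecules of the two sides at B3LYP-D3(BJ)/def2-SVP in the gas phase. The next level in the row has a reaction energy of -42.2 kcal/mol in electronic energy between the separate, relaxed molecules of the two sides at B3LYP-D3(BJ)/6-31G(d)//B3LYP-D3(BJ)/def2-SVP in the gas phase. After it comes a reaction energy of -49.2 kcal/mol in electronic energy between the separate, relaxed molecules of the two sides at M06-2X/6-31G(d)//B3LYP-D3(BJ)/def2-SVP in the gas phase. The closing entry is a reaction energy of -46.4 kcal/mol in electronic energy between the separate, relaxed molecules of the two sides at ωB97M-V/def2-TZVP//B3LYP-D3(BJ)/def2-SVP in the gas phase.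

Finally the shifts of the barrier, same order of levels. In electronic energy in the gas phase, the change from B3LYP-D3(BJ)/def2-SVP to B3LYP-D3(BJ)/6-31G(d)//B3LYP-D3(BJ)/def2-SVP moves the barrier, counted from the separated molecules, by 0.0 kcal/mol, which counts as about the same. In electronic energy in the gas phase, the change from B3LYP-D3(BJ)/def2-SVP to M06-2X/6-31G(d)//B3LYP-D3(BJ)/def2-SVP raises the barrier, counted from the separated molecules, by 2.4 kcal/mol. In electronic energy in the gas phase, the change from B3LYP-D3(BJ)/def2-SVP to ωB97M-V/def2-TZVP//B3LYP-D3(BJ)/def2-SVP raises the barrier, counted from the separated molecules, by 5.9 kcal/mol.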